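Let us start with the reaction as drawn: `Fc1ccc2[c:7]([C:1](=[O:2])[O-:8])[n:6][o:9][c:10]2c1>>[O:2]=[C:1]=[O:8].Fc1ccc([C:7]#[N:6])[c:10]([O-:9])c1`. What sits on the reacting atoms? The drawn reactant has a five-membered ring fused to a six-membered ring, and the six-membered ring carries a fluorine. C7 belongs to the five-membered ring and bears the carboxylate group through C1. On C1 you see O2 and O8, with the negative charge drawn on O8. Beside C7 stands N6, N6 is joined to O9, and O9 is joined to C10 of the six-membered ring. Now compare the right side. Two bonds break, C1-C7 and N6-O9. C1 leaves with O2 and O8 as carbon dioxide, C7 and N6 end as the cyano group, and O9 stays on C10 and carries the negative charge as a phenolate.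

As drawn, from left to right, this step is a Kemp decarboxylation, in which a 1,2-benzisoxazole-3-carboxylate loses carbon dioxide in one step as the N-O bond breaks.

What could one expect from these structures alone? The forecaster judged N6-O9 to be the weakest bond in the ring. It expected the phenolate to carry the charge well, with help from the fluorine. The forecaster pictured charge flowing from O8 through C1 and C7 toward O9. The forecaster concluded that the step should be easy. It also expected a strongly exothermic reaction, driven by the formation of carbon dioxide and the cyano group.

One saddle point can carry several numbers, all correct, so watch what each one counts. Before any energy, settle the terms: barriers are counted from the reactant at its lowest located minimum; unless something else is named they are given in electronic energy, in a conductor-like polarizable continuum model of acetonitrile, at ωB97M-V/def2-TZVP//B3LYP-D3(BJ)/ma-def2-SVP (with p functions on hydrogen); the geometries were optimised in that medium too. How high is the saddle point? Take the bare electronic energy as your start. The step needs a barrier in electronic energy above the reactant at its lowest located minimum at ωB97M-V/def2-TZVP//B3LYP-D3(BJ)/ma-def2-SVP (with p functions on hydrogen) in a conductor-like polarizable continuum model of acetonitrile that comes to 26.8 kcal/mol. The blind forecast of 17.0 kcal/mol for the barrier in electronic energy above the reactant at its lowest located minimum at ωB97M-V/def2-TZVP//B3LYP-D3(BJ)/ma-def2-SVP (with p functions on hydrogen) in a conductor-like polarizable continuum model of acetonitrile lies 9.8 kcal/mol under the calculated value.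

Now walk through the kinds of energy. Zero-point energy is the energy of vibration that a molecule retains even in its lowest state. With that term included, you have a barrier in electronic energy with zero-point energy above the reactant at its lowest located minimum at ωB97M-V/def2-TZVP//B3LYP-D3(BJ)/ma-def2-SVP (with p functions on hydrogen) in a conductor-like polarizable continuum model of acetonitrile that comes to 24.0 kcal/mol. Enthalpy comes next, with a barrier in enthalpy above the reactant at its lowest located minimum at ωB97M-V/def2-TZVP//B3LYP-D3(BJ)/ma-def2-SVP (with p functions on hydrogen) in a conductor-like polarizable continuum model of acetonitrile that comes to 24.5 kcal/mol. For free energy, the calculation has a barrier in free energy (harmonic, 1 atm) above the reactant at its lowest located minimum at ωB97M-V/def2-TZVP//B3LYP-D3(BJ)/ma-def2-SVP (with p functions on hydrogen) in a conductor-like polarizable continuum model of acetonitrile that comes to 23.5 kcal/mol. What of the low modes? Here you find a barrier in free energy (low modes after Grimme, 1 atm) above the reactant at its lowest located minimum at ωB97M-V/def2-TZVP//B3LYP-D3(BJ)/ma-def2-SVP (with p functions on hydrogen) in a conductor-like polarizable continuum model of acetonitrile that comes to 23.5 kcal/mol. And the standard state? The figure to note is a barrier in free energy (low modes after Grimme, 1 M) above the reactant at its lowest located minimum at ωB97M-V/def2-TZVP//B3LYP-D3(BJ)/ma-def2-SVP (with p functions on hydrogen) in a conductor-like polarizable continuum model of acetonitrile that comes to 23.5 kcal/mol.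

What do other levels of theory give on the same structures? Keeping the structures of the saddle point and of the minima on both sides as B3LYP-D3(BJ)/ma-def2-SVP (with p functions on hydrogen) gave them, the barrier in electronic energy above the reactant at its lowest located minimum in a conductor-like polarizable continuum model of acetonitrile is 19.3 kcal/mol at B3LYP-D3(BJ)/ma-def2-SVP (with p functions on hydrogen), 28.1 kcal/mol at M06-2X/def2-TZVP, 23.4 kcal/mol at PBE0-D3(BJ)/def2-TZVP and 26.8 kcal/mol at ωB97M-V/def2-TZVP.

What does the surrounding medium do? Going from the gas phase to a conductor-like polarizable continuum model of dichloromethane at B3LYP-D3(BJ)/ma-def2-SVP (with p functions on hydrogen), both on the geometries optimised in a conductor-like polarizable continuum model of acetonitrile, in electronic energy, raises the barrier, counted from the reactant at its lowest located minimum, by 10.9 kcal/mol. Next, going from the gas phase to a conductor-like polarizable continuum model of acetonitrile at B3LYP-D3(BJ)/ma-def2-SVP (with p functions on hydrogen), both on the geometries optimised in a conductor-like polarizable continuum model of acetonitrile, in electronic energy, raises the barrier, counted from the reactant at its lowest located minimum, by 12.2 kcal/mol. Finally, going from the gas phase to a conductor-like polarizable continuum model of water at B3LYP-D3(BJ)/ma-def2-SVP (with p functions on hydrogen), both on the geometries optimised in a conductor-like polarizable continuum model of acetonitrile, in electronic energy, raises the barrier, counted from the reactant at its lowest located minimum, by 12.4 kcal/mol.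

Where does the step lead? The path closes with a -26.9 kcal/mol reaction energy in electronic energy between the minima at the two ends of the path at ωB97M-V/def2-TZVP//B3LYP-D3(BJ)/ma-def2-SVP (with p functions on hydrogen) in a conductor-like polarizable continuum model of acetonitrile. You can set beside it a -25.5 kcal/mol reaction energy in electronic energy between the minima at the two ends of the path at B3LYP-D3(BJ)/ma-def2-SVP (with p functions on hydrogen) in a conductor-like polarizable continuum model of acetonitrile. The products stand at a -25.1 kcal/mol reaction energy in electronic energy between the separate, relaxed molecules of the two sides at ωB97M-V/def2-TZVP//B3LYP-D3(BJ)/ma-def2-SVP (with p functions on hydrogen) in a conductor-like polarizable continuum model of acetonitrile. The blind forecast of -38.0 kcal/mol for the reaction energy in electronic energy between the separate, relaxed molecules of the two sides at ωB97M-V/def2-TZVP//B3LYP-D3(BJ)/ma-def2-SVP (with p functions on hydrogen) in a conductor-like polarizable continuum model of acetonitrile lies 12.9 kcal/mol under the calculated value.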